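`C[S@@:2]([C@@H:7](C#N)[CH3:8])=[O:3]`

Notes on this step, groups at the reacting atoms: S2 carries a methyl group and O3, and C7, bonded to S2, carries the cyano group, one hydrogen and C8, a methyl carbon that holds H8. The step as drawn: `C[S@@:2]([C@@H:7](C#N)[CH3:8])=[O:3]>>N#C[CH:7]=[CH2:8].C[S:2][OH:3]`. The step drawn here, read from left to right, is a sulfoxide syn elimination. On the left stands one molecule, `[CH3:8][C@H:7](C#N)[S@:2](C)=[O:3]`, with S2 and C7 both drawn as stereocentres. On the right stand two: `[CH2:8]=[CH:7]C#N`, an alkene with the cyano group on C7 and a methylene end at C8, and `C[S:2][OH:3]`, with a methyl group on S2 and the former H8 on O3. H8 passes from C8 to O3: H8-C8 breaks and H8-O3 forms. C7-S2 breaks. C8-C7 rises to a double bond, and S2-O3 drops to a single bond. At the transition state, S2, O3, H8, C8 and C7 form a ring of five atoms. The energies are electronic, in the gas phase; by reaction energy is meant the difference between the separate, relaxed molecules of the two sides; the geometries come from B3LYP-D3(BJ)/def2-SVP and stay the same at both levels. This step's reaction energy is 5.2 kcal/mol at B3LYP/def2-SVP and 11.6 kcal/mol at B3LYP-D3(BJ)/def2-SVP: the reaction energy shifts by +6.4 kcal/mol. Within the class, over 87 counted steps, the shift has its median at +7.5 kcal/mol; +6.2 kcal/mol to +11.4 kcal/mol holds eight of ten; this step is among those counted and lies inside that span. Given a further step of the class, the class's rule gives its reaction energy at B3LYP-D3(BJ)/def2-SVP as the one at B3LYP/def2-SVP plus 7.5 kcal/mol, with a margin of 3.9 kcal/mol (how far the span above reaches from its median); it is the shift's spread that the margin measures: how near either level comes to the true value is another matter. Worked on this step, 5.2 kcal/mol plus 7.5 kcal/mol makes 12.7 kcal/mol, against 11.6 kcal/mol at B3LYP-D3(BJ)/def2-SVP; the difference, 1.1 kcal/mol, is inside the margin.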